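Two reactions stand side by side: `COC(C[C:7]#[CH:1])OC.C[S:3][OH:9]>>COC(C/[CH:7]=[CH:1]/[S@:3](C)=[O:9])OC` and `CC(C)(C)OC[C:7]#[CH:1].C[S:3][OH:9]>>CC(C)(C)OC/[CH:7]=[CH:1]/[S@:3](C)=[O:9]`.

Read from left to right, both reactions drawn here are of one class: each is a syn addition of a sulfenic acid to an alkyne over five centres, giving the vinyl sulfoxide.

The dimethoxymethyl member and the tert-butoxy member share one reacting core. Each starts from the same methanesulfenic acid, in which S3 bears a methyl group and O9 carries H9, and from a terminal alkyne whose C1 bears a hydrogen and whose C7 bears a methylene group. In both, C1-S3 and C7-H9 form and O9-H9 breaks, so the acid's hydrogen ends on C7 and its sulfur on C1. C7-C1 is drawn triple in the alkyne and double in the product, and the link between sulfur and oxygen is drawn single in the acid and double in the sulfoxide. The one changed group stands on the methylene: in the dimethoxymethyl member it is a carbon bearing two methoxy groups and a hydrogen, and in the tert-butoxy member it is an oxygen bearing a tert-butyl group. The methylene lies between this group and C7, so the group sits on no reacting atom but on a neighbour of one. Each product is a vinyl sulfoxide with the methylsulfinyl group on C1, and the methylene and sulfur are drawn trans across C7-C1.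

No structure is optimised anew for either level: the geometries are those of B3LYP-D3(BJ)/def2-SVP; all barriers here are electronic energies in the gas phase; a gap is called only where it is larger than 1.0 kcal/mol; a barrier means, for both members, the height above the separated molecules.

At B3LYP/def2-SVP one finds a barrier of 15.4 kcal/mol for the dimethoxymethyl member and of 12.4 kcal/mol for the tert-butoxy member: the two lie 3.0 kcal/mol apart, and the tert-butoxy member has the lower barrier.

The dimethoxymethyl member comes to a barrier of 9.1 kcal/mol at B3LYP-D3(BJ)/def2-SVP, the tert-butoxy member to one of 6.3 kcal/mol; between the two lies a gap of 2.8 kcal/mol, the tert-butoxy member being the lower.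

From B3LYP/def2-SVP to B3LYP-D3(BJ)/def2-SVP the dimethoxymethyl member's barrier moves by -6.3 kcal/mol and the tert-butoxy member's by -6.1 kcal/mol: the gap (the tert-butoxy member's barrier less the dimethoxymethyl member's) goes from -3.0 kcal/mol to -2.8 kcal/mol and so moves by 0.2 kcal/mol.

For the 274 pairs counted in this class, which 197 reactions make up, the sizes of the moves have these medians: 6.4 kcal/mol for a barrier, 0.5 kcal/mol for a gap; for eight of ten gaps the move is 1.0 kcal/mol or less; where the gap is called at B3LYP/def2-SVP, in 125 pairs, the order holds at B3LYP-D3(BJ)/def2-SVP in 93, turns in 1 and is too close to call in 31; this pair is one of those counted.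

Turning to a further pair of the class, the estimate of the gap at B3LYP-D3(BJ)/def2-SVP is the gap at B3LYP/def2-SVP, to within 1.0 kcal/mol in eight cases of ten; a barrier by itself moves by 6.4 kcal/mol in the median, at least twice as far as a gap (0.5 kcal/mol); how true either level is lies outside these numbers.

Here the gap moves by 0.2 kcal/mol, which is within the allowance of 1.0 kcal/mol; the order of the two holds, with the tert-butoxy member the lower at B3LYP/def2-SVP as at B3LYP-D3(BJ)/def2-SVP.

How often such an estimate holds was counted on some computed cases of the class; for further cases it may hold less often.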